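The bonds to be made in `C[c:6]1[n:4][n:2][cH:7][n:11][n:3]1.CS[C:1]#[CH:9]>>CS[C:1]1=[CH:9][C@:6]2(C)[N:4]=[N:2][C@H:7]1[N:11]=[N:3]2` are C6-C9 and C7-C1, each joining a carbon of the ring to a carbon of the alkyne. C6 carries the methyl group and C7 carries hydrogen; on the other molecule, C1 carries the methylthio group and C9 carries hydrogen. No bond is drawn as breaking outright; the remaining changes are changes of bond order. In the six-membered ring of the reactant, C6-N3, C6-N4, N11-C7 and N2-C7 each drop to a single bond, and N3-N11 and N4-N2 each rise to a double bond. C9-C1, triple in the alkyne, is drawn double in the product. C6 and C7 end up as bridgeheads, linked through N4-N2, through N3-N11 and through C9-C1. As drawn, from left to right, this step is a Diels-Alder reaction of an azine with an alkyne.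

The saddle point and the minima on both sides were optimised at B3LYP-D3(BJ)/def2-SVP in the gas phase; each of the other levels discussed here is a single point on those geometries. Two questions are open. How high does the saddle point stand at each level? And how far does each single point stand from the level of the optimisation?

Unless something else is named, barriers are counted from the separated molecules and given in electronic energy, in the gas phase, at B3LYP-D3(BJ)/def2-SVP. For the saddle point as optimised, the calculation finds a barrier that comes to 12.9 kcal/mol above the separated molecules, in electronic energy at B3LYP-D3(BJ)/def2-SVP in the gas phase. The single points open with a barrier that comes to 13.9 kcal/mol above the separated molecules, in electronic energy at M06-2X/6-31G(d)//B3LYP-D3(BJ)/def2-SVP in the gas phase. Next in the series comes a barrier that comes to 14.8 kcal/mol above the separated molecules, in electronic energy at M06-2X/6-311+G(d,p)//B3LYP-D3(BJ)/def2-SVP in the gas phase. The third entry brings a barrier that comes to 16.8 kcal/mol above the separated molecules, in electronic energy at M06-2X/def2-TZVP//B3LYP-D3(BJ)/def2-SVP in the gas phase. The fourth single point yields a barrier that comes to 11.9 kcal/mol above the separated molecules, in electronic energy at PBE0-D3(BJ)/def2-TZVP//B3LYP-D3(BJ)/def2-SVP in the gas phase. The fifth yields a barrier that comes to 17.6 kcal/mol above the separated molecules, in electronic energy at ωB97X-D/def2-SVP//B3LYP-D3(BJ)/def2-SVP in the gas phase.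

Now the reaction energies, taken through the levels in that order. The optimisation itself comes with a -41.8 kcal/mol reaction energy between the separate, relaxed molecules of the two sides, in electronic energy at B3LYP-D3(BJ)/def2-SVP in the gas phase. The opening single point gives a -44.8 kcal/mol reaction energy between the separate, relaxed molecules of the two sides, in electronic energy at M06-2X/6-31G(d)//B3LYP-D3(BJ)/def2-SVP in the gas phase. The second has a -41.5 kcal/mol reaction energy between the separate, relaxed molecules of the two sides, in electronic energy at M06-2X/6-311+G(d,p)//B3LYP-D3(BJ)/def2-SVP in the gas phase. The third comes out with a -38.4 kcal/mol reaction energy between the separate, relaxed molecules of the two sides, in electronic energy at M06-2X/def2-TZVP//B3LYP-D3(BJ)/def2-SVP in the gas phase. The fourth carries a -47.0 kcal/mol reaction energy between the separate, relaxed molecules of the two sides, in electronic energy at PBE0-D3(BJ)/def2-TZVP//B3LYP-D3(BJ)/def2-SVP in the gas phase. The fifth closes the series with a -43.3 kcal/mol reaction energy between the separate, relaxed molecules of the two sides, in electronic energy at ωB97X-D/def2-SVP//B3LYP-D3(BJ)/def2-SVP in the gas phase.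

That leaves the second question, taken in the same order and for the barrier alone. For the opening single point, set against B3LYP-D3(BJ)/def2-SVP, M06-2X/6-31G(d)//B3LYP-D3(BJ)/def2-SVP moves the barrier, counted from the separated molecules, by 1.0 kcal/mol: the two values count as about the same; both barriers are in electronic energy in the gas phase. For the second entry, set against B3LYP-D3(BJ)/def2-SVP, M06-2X/6-311+G(d,p)//B3LYP-D3(BJ)/def2-SVP raises the barrier, counted from the separated molecules, by 1.9 kcal/mol; both barriers are in electronic energy in the gas phase. For the third, set against B3LYP-D3(BJ)/def2-SVP, M06-2X/def2-TZVP//B3LYP-D3(BJ)/def2-SVP raises the barrier, counted from the separated molecules, by 3.9 kcal/mol; both barriers are in electronic energy in the gas phase. The remaining comparison concerns the fifth single point: set against B3LYP-D3(BJ)/def2-SVP, ωB97X-D/def2-SVP//B3LYP-D3(BJ)/def2-SVP raises the barrier, counted from the separated molecules, by 4.7 kcal/mol; both barriers are in electronic energy in the gas phase.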